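Look at which groups sit on the reacting atoms, and read them off this drawing: `[Cl:8][C:6][Cl:3].CCC(=O)[C:4]#[C:2]CC>>CCC(=O)[C:4]1=[C:2](CC)[C@@:6]1([Cl:8])[Cl:3]`. The step drawn here, read from left to right, is an addition of a singlet carbene to an alkyne (a cyclopropene forms).

What are the two molecules on the left? You have `[Cl:8][C:6][Cl:3]`, a single carbon, C6, that carries two chlorine atoms, Cl3 and Cl8, and nothing else. Beside it stands `CCC(=O)[C:4]#[C:2]CC`, a chain with a triple bond between C4 and C2. What hangs on those two carbons? C4 bears the carbonyl carbon of a ketone, whose other substituent is an ethyl group. C2 bears an ethyl group of its own.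

And the right side? There you find one molecule, `CCC(=O)[C:4]1=[C:2](CC)[C@@:6]1([Cl:8])[Cl:3]`. It contains a three-membered ring. Which bonds are new? C6-C2 and C6-C4: two bonds form, and they tie the carbene carbon to both alkyne carbons. Which bond is gone? None is lost outright: C2-C4, drawn triple in the alkyne, is drawn double in the product. What surrounds C6 now? It has four neighbours: C2, C4, Cl3 and Cl8.

The comparison is of electronic energies in the gas phase; reaction energies are differences between the separate, relaxed molecules of the two sides; both levels are run on one set of geometries, from B3LYP-D3(BJ)/def2-SVP. At B3LYP-D3(BJ)/def2-SVP this step's reaction energy is -74.0 kcal/mol; at B3LYP-D3(BJ)/def2-TZVP it is -65.8 kcal/mol: the reaction energy shifts by +8.2 kcal/mol. Over 239 counted steps of this class, the median shift is +8.1 kcal/mol, with eight of ten between +6.8 kcal/mol and +9.2 kcal/mol; among those counted, this step lies inside that span. With a further step of this class in hand, add 8.1 kcal/mol to its reaction energy at B3LYP-D3(BJ)/def2-SVP to estimate the one at B3LYP-D3(BJ)/def2-TZVP, allowing 1.3 kcal/mol, as far as that span reaches from the median; it is the shift's spread that the margin measures: how near either level comes to the true value is another matter. For this step the rule yields -74.0 kcal/mol plus 8.1 kcal/mol, that is -65.9 kcal/mol, where B3LYP-D3(BJ)/def2-TZVP gives -65.8 kcal/mol, 0.1 kcal/mol away, inside the margin.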